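Start with the groups that you can read off the drawing: `C[S:3][O:4][C@@H:8](C(=O)C(F)(F)F)[C:2]#[CH:6]>>C[S@@:3]([CH:6]=[C:2]=[CH:8]C(=O)C(F)(F)F)=[O:4]`. What sits on C8? It carries a hydrogen, the alkyne carbon C2, the oxygen O4 and a carbonyl group that bears a trifluoromethyl group. O4 links C8 to the sulfur S3, and S3 carries a methyl group. At the end of the triple bond, C6 carries one hydrogen. As drawn, from left to right, this step is a [2,3]-sigmatropic rearrangement of a propargylic sulfenate to an allenyl sulfoxide. Which bonds are made and broken? The new bond C6-S3 forms, and C8-O4 breaks. At the saddle point the reacting atoms form a ring of five atoms, and the carbonyl group on C8 is s-trans to the forming C2-C8 double bond. What is new in the product? O4-S3 rises to a double bond, which gives the sulfoxide, with S3 bearing the methyl group, O4 and C6. C2-C8 rises to a double bond, and C6-C2, drawn triple in the reactant, is drawn double here. C2 is now the centre of an allene, with one hydrogen on C6 and on C8 a hydrogen and the carbonyl group. Both barriers are electronic energies in the gas phase, counted from the reactant at its lowest located minimum, on geometries from B3LYP-D3(BJ)/def2-SVP. 16.1 kcal/mol at B3LYP-D3(BJ)/def2-SVP, 11.3 kcal/mol at B3LYP-D3(BJ)/def2-TZVP: this step's barrier moves by -4.8 kcal/mol between the two. For that change the class's median is -5.2 kcal/mol over 138 steps computed alike; eight of ten lie between -6.1 kcal/mol and -4.3 kcal/mol; this step lies inside that span. For a next step computed alike, put the B3LYP-D3(BJ)/def2-TZVP barrier at the B3LYP-D3(BJ)/def2-SVP barrier plus the class's median, allowance 0.9 kcal/mol: it held in eight of ten or more of these steps. With nothing added this step's barriers at B3LYP-D3(BJ)/def2-SVP and at B3LYP-D3(BJ)/def2-TZVP lie 4.8 kcal/mol apart; the sum comes to 10.9 kcal/mol with the median, 0.4 kcal/mol away: within the allowance. None of the 138 steps counted is this step.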